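Exam question: for the step `C[C:8]#[CH:1].c1cc([S:9][OH:7])ccn1>>C[C:8](=[CH2:1])[S@:9](c1ccncc1)=[O:7]`, which bonds change, how high is the barrier and what does the transition state look like?

Before the forecaster lay the structures, the bonds that change, the level and the medium; hidden from it was every number of the calculation. Partner A is `[CH:1]#[C:8]C`, which bears C1 and C8, and partner B is `[OH:7][S:9]c1ccncc1`, which bears H7, O7 and S9. The step drawn here, read from left to right, is a syn addition of a sulfenic acid to an alkyne over five centres, giving the vinyl sulfoxide. C1 is the terminal alkyne carbon and carries one hydrogen, and C8 is the internal alkyne carbon and carries the methyl group. S9 stands on the pyridine ring, opposite the ring nitrogen, and O7 stands on S9 with H7 on O7. In the product the former H7 stands on C1, S9 stands on C8 and O7 remains on S9 as the sulfinyl oxygen, with a double bond between C1 and C8. Three bonds must change: C1-H7 and C8-S9 form, and O7-H7 breaks.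

The forecaster reasoned that the pyridine ring would make H7 more acidic and its transfer easier but would also make S9 a weaker donor toward C8. It expected these effects to roughly cancel. It expected a barrier typical of such additions to an unactivated alkyne. The forecaster judged that the barrier would be mostly the cost of the cyclic arrangement and of the partial loss of the triple bond. The forecaster pictured H7 roughly midway in flight. It expected O7-H7 to be stretched and C1-H7 to be still long. The forecaster reasoned that the bond to sulfur would trail and that H7 would be shared nearly evenly, and it concluded that the transition state would be central.

The calculation begins with the frontier orbitals of the two partners. The gap from the HOMO of partner A to the LUMO of partner B at B3LYP-D3(BJ)/def2-SVP, 6.4 eV, is smaller than the gap from the HOMO of partner B to the LUMO of partner A at B3LYP-D3(BJ)/def2-SVP, 7.8 eV. The path itself crosses a saddle point with a single imaginary frequency of 1177i cm-1, and the path has a single stage.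

Now the three bonds, one at a time. The bond that breaks shows an O7-H7 distance of 0.98 Å at the reactant end of the path, and the saddle point has an O7-H7 distance of 1.22 Å at the transition state. The forecast of 1.20 Å for O7-H7 is 0.02 Å shorter than the calculated value and counts as a hit. For the new bond to H7, the product holds a C1-H7 distance of 1.09 Å at the product end of the path, and the saddle point has a C1-H7 distance of 1.37 Å at the transition state. The forecast of 1.45 Å for C1-H7 is 0.08 Å longer than the calculated value and counts as a hit. The third changing bond shows a C8-S9 distance of 2.46 Å, and the product has a C8-S9 distance of 1.84 Å at the product end of the path.

The next question is how far each bond has come. Here the charges are IAO charges and the bond orders are of Wiberg's kind, in the IAO basis, at B3LYP-D3(BJ)/def2-SVP. The saddle point carries C1-H7 with a bond order of 0.43 at the transition state, O7-H7 with a bond order of 0.45 and C8-S9 with a bond order of 0.32. On the scale of each bond's own change, C1-H7 stands at 44% of its change in bond order, O7-H7 stands at 45% of its change in bond order and C8-S9 stands at 38% of its change in bond order. On average the three forming and breaking bonds stand at 42% of their change in bond order. The blind forecast that the transition state would be central holds: the saddle point is central. For the moving hydrogen, at the transition state, O7-H7 and C1-H7 are about equally far along, and along the path O7-H7 and C1-H7 change together.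

Next comes the motion across the saddle point. O7-H7 makes up 51% of the stretching of the three forming and breaking bonds in the imaginary mode, C1-H7 makes up 48% of the stretching of the three forming and breaking bonds in the imaginary mode, and C8-S9 makes up 0% of the stretching of the three forming and breaking bonds in the imaginary mode.

Last come the energies. Barriers are counted from the complex of the two partners; unless something else is named they are given in free energy (harmonic, 1 atm), in the gas phase, at ωB97M-V/def2-TZVP//B3LYP-D3(BJ)/def2-SVP. The step as a whole comes with a -14.2 kcal/mol reaction energy in free energy (harmonic, 1 atm) between the minima at the two ends of the path at ωB97M-V/def2-TZVP//B3LYP-D3(BJ)/def2-SVP in the gas phase. For the climb itself, on the geometries optimised at B3LYP-D3(BJ)/def2-SVP, the saddle point's and those of the minima on both sides, the barrier in free energy (harmonic, 1 atm) above the complex of the two partners in the gas phase comes to 18.2 kcal/mol at B3LYP-D3(BJ)/def2-SVP, 23.3 kcal/mol at M06-2X/def2-TZVP, 22.2 kcal/mol at ωB97X-D/def2-SVP, 21.8 kcal/mol at ωB97X-D/def2-TZVP and 22.2 kcal/mol at ωB97M-V/def2-TZVP. The blind forecast of 23.0 kcal/mol for the barrier in free energy (harmonic, 1 atm) above the complex of the two partners at ωB97M-V/def2-TZVP//B3LYP-D3(BJ)/def2-SVP in the gas phase lies 0.8 kcal/mol over the calculated value and counts as a hit.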